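What is meant by the barrier of the step `CO[C:2](=[CH2:3])[C:1](OC)=[CH2:4].CC[CH:8]=[S:6]>>CC[C@@H:8]1[CH2:3][C:2](OC)=[C:1](OC)[CH2:4][S:6]1`, and how high is it?

Two bonds form, C3-C8 and C4-S6. C8-S6 drops to a single bond. C3-C2 drops to a single bond, C1-C4 drops to a single bond, and C2-C1 rises to a double bond. C8 carries the ethyl group, and C1 and C2 each carry a methoxy group. As drawn, from left to right, this step is a hetero-Diels-Alder reaction of a diene with a thiocarbonyl compound. The transition state is endo, with the ethyl group as the reference group, and its reacting atoms form a ring of six atoms.

How high does the saddle point stand above the starting molecules? What happens to that number when the kind of energy is changed, and what happens when the level or the medium is changed?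

The level is ωB97M-V/def2-TZVP//B3LYP-D3(BJ)/def2-SVP in the gas phase, the energies are given in electronic energy and a barrier is counted from the separated molecules, unless something else is named. For this saddle point the calculation finds a barrier of 13.6 kcal/mol at ωB97M-V/def2-TZVP//B3LYP-D3(BJ)/def2-SVP in the gas phase, in electronic energy, above the separated molecules.

The kind of energy comes first. Counting the zero-point energy gives a barrier of 15.1 kcal/mol at ωB97M-V/def2-TZVP//B3LYP-D3(BJ)/def2-SVP in the gas phase, in electronic energy with zero-point energy, above the separated molecules. The enthalpy of activation is the difference in enthalpy between the transition state and the starting molecules, the heat taken up at constant pressure in reaching the saddle point. Here the step has a barrier of 14.5 kcal/mol at ωB97M-V/def2-TZVP//B3LYP-D3(BJ)/def2-SVP in the gas phase, in enthalpy, above the separated molecules. Passing to free energy, the step shows a barrier of 28.1 kcal/mol at ωB97M-V/def2-TZVP//B3LYP-D3(BJ)/def2-SVP in the gas phase, in free energy (harmonic, 1 atm), above the separated molecules. A separate treatment of the low modes gives a barrier of 28.4 kcal/mol at ωB97M-V/def2-TZVP//B3LYP-D3(BJ)/def2-SVP in the gas phase, in free energy (low modes after Grimme, 1 atm), above the separated molecules. The standard state is the remaining choice, and with harmonic modes the step has a barrier of 26.2 kcal/mol at ωB97M-V/def2-TZVP//B3LYP-D3(BJ)/def2-SVP in the gas phase, in free energy (harmonic, 1 M), above the separated molecules. With both choices made, the step has a barrier of 26.5 kcal/mol at ωB97M-V/def2-TZVP//B3LYP-D3(BJ)/def2-SVP in the gas phase, in free energy (low modes after Grimme, 1 M), above the separated molecules.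

The level of theory is the next question. Level after level on the same structures (the saddle point and the minima on both sides, from B3LYP-D3(BJ)/def2-SVP), the barrier in electronic energy above the separated molecules in the gas phase reads 6.3 kcal/mol at B3LYP-D3(BJ)/def2-SVP, 15.9 kcal/mol at B3LYP/6-31G(d), 11.4 kcal/mol at M06-2X/6-311+G(d,p), 14.1 kcal/mol at ωB97X-D/def2-TZVP and 13.6 kcal/mol at ωB97M-V/def2-TZVP. The geometry's own level serves as the reference for three comparisons. First, set against B3LYP-D3(BJ)/def2-SVP, B3LYP/6-31G(d)//B3LYP-D3(BJ)/def2-SVP raises the barrier, counted from the separated molecules, by 9.6 kcal/mol; both barriers are in electronic energy in the gas phase. Second, set against B3LYP-D3(BJ)/def2-SVP, M06-2X/6-311+G(d,p)//B3LYP-D3(BJ)/def2-SVP raises the barrier, counted from the separated molecules, by 5.1 kcal/mol; both barriers are in electronic energy in the gas phase. Third, set against B3LYP-D3(BJ)/def2-SVP, ωB97X-D/def2-TZVP//B3LYP-D3(BJ)/def2-SVP raises the barrier, counted from the separated molecules, by 7.8 kcal/mol; both barriers are in electronic energy in the gas phase.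

Last comes the medium, with the geometry's own level as the reference again. In the calculation, going from the gas phase to a conductor-like polarizable continuum model of acetonitrile at B3LYP-D3(BJ)/def2-SVP, in electronic energy, lowers the barrier, counted from the separated molecules, by 1.7 kcal/mol. A second solvent appears under two continuum models. With the first of them, going from the gas phase to a conductor-like polarizable continuum model of toluene at B3LYP-D3(BJ)/def2-SVP, in electronic energy, moves the barrier, counted from the separated molecules, by 0.9 kcal/mol: the two values count as about the same. With the second, going from the gas phase to the SMD (solvation model based on density) continuum model of toluene at B3LYP-D3(BJ)/def2-SVP, in electronic energy, moves the barrier, counted from the separated molecules, by 0.1 kcal/mol: the two values count as about the same.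

The path ends at the product `CC[C@@H:8]1[CH2:3][C:2](OC)=[C:1](OC)[CH2:4][S:6]1`, a six-membered ring in which S6 is bound to C4 and C8. The calculation finds a reaction energy of -27.9 kcal/mol at B3LYP-D3(BJ)/def2-SVP in the gas phase, in electronic energy, between the minima at the two ends of the path. The step shows a reaction energy of -30.3 kcal/mol at ωB97M-V/def2-TZVP//B3LYP-D3(BJ)/def2-SVP in the gas phase, in electronic energy, between the minima at the two ends of the path.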